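`F[C:9]([CH:3]=[CH2:7])=[CH2:2].C1CC1[CH:6]=[O:4]`

Two bonds have to be made here: C2-C6 forms between one end of the diene and the aldehyde carbon, and C7-O4 forms between the other end of the diene and the aldehyde oxygen. No atom leaves either molecule. The rest is a reshuffling of double bonds: C2-C9 drops to a single bond, C3-C7 drops to a single bond, C6-O4 drops to a single bond, and C9-C3 rises to a double bond. As drawn, with every reacting atom labelled, the reaction is `F[C:9]([CH:3]=[CH2:7])=[CH2:2].C1CC1[CH:6]=[O:4]>>F[C:9]1=[CH:3][CH2:7][O:4][C@H:6](C2CC2)[CH2:2]1`.

The first molecule is the diene `F[C:9]([CH:3]=[CH2:7])=[CH2:2]`, a chain of four carbons with two double bonds. C2 and C7 are its two methylene ends, and C9 and C3 are its inner carbons. C9 carries the fluorine atom and C3 carries one hydrogen. The fluorine therefore sits directly next to C2, one of the two carbons that takes a new bond to the aldehyde.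

The second molecule is the aldehyde `C1CC1[CH:6]=[O:4]`. C6 is its carbonyl carbon and O4 its oxygen. C6 bears one hydrogen and a cyclopropyl group, a three-membered carbon ring joined through one of its corners. That ring has no labelled atom and comes through the reaction intact.

The product is `F[C:9]1=[CH:3][CH2:7][O:4][C@H:6](C2CC2)[CH2:2]1`, a dihydropyran: a six-membered ring of five carbons and one oxygen. Going round it, the ring runs O4, C6, C2, C9, C3, C7 and back to O4. The fluorine stays on C9, now at one end of the ring's one double bond, with C3 at the other end. C2 and C7 are ring methylene groups. The cyclopropyl group stays on C6, next to the ring oxygen, and C6 is the one stereocentre of the product. C2 alone separates the carbon with the fluorine from the carbon with the cyclopropyl group.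

At the transition state the reacting atoms form a ring of six atoms, and the approach is endo.

30 reactions that we have computed ourselves make up a card of this reaction's class: each, as drawn, a hetero-Diels-Alder reaction of a diene with a heterodienophile, each with a path that joins its two ends; all of them are computed here along the path that takes the endo approach, and pair a 2-substituted open-chain diene with an aliphatic aldehyde. A barrier counts from the separated molecules; all energies are electronic, at ωB97M-V/def2-TZVP//B3LYP-D3(BJ)/def2-SVP in the gas phase. On the card the middle eight tenths of the barriers run from 19.1 kcal/mol to 29.4 kcal/mol, around a median of 27.0 kcal/mol. With each member left out in turn, the median of the others misses its barrier by 2.6 kcal/mol on the mean and comes within two kcal/mol for 60% of them. Left out in its turn, this reaction is given 27.0 kcal/mol. Its calculated barrier is 27.0 kcal/mol. That lies inside the span of the card's middle eight tenths. The estimate came out exactly right, to the tenth; the card's mean error is 2.6 kcal/mol. At the saddle point, for C2-C6 the card's middle eight tenths run from 2.03 Å to 2.10 Å, the card's estimate is 2.06 Å, the calculated length 2.04 Å; for C7-O4 the card's middle eight tenths run from 1.95 Å to 2.04 Å, the card's estimate is 2.00 Å, the calculated length 2.01 Å. Judged by how far the bond changes have come, the transition state is central.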